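`O=c1o[cH:2][cH:6][cH:4][c:7]1F.FC(F)[C:5]#[CH:3]`

What does swapping the fluorine on C7 for a chlorine do to the barrier of this cycloaddition?

Let us begin with the drawing: `O=c1o[cH:2][cH:6][cH:4][c:7]1F.FC(F)[C:5]#[CH:3]>>O=C1O[C@@H:2]2[CH:6]=[CH:4][C@@:7]1(F)[C:5](C(F)F)=[CH:3]2`. In the fluoro member the ring is `O=c1o[cH:2][cH:6][cH:4][c:7]1F` and the alkyne is `FC(F)[C:5]#[CH:3]`. C7 carries the halogen and is bonded to the ring carbonyl carbon. C2 carries a hydrogen and is bonded to the ring oxygen. On the alkyne, C5 carries the difluoromethyl group and C3 carries a hydrogen. Two bonds form, C7-C5 and C2-C3, so the halogen sits directly on an atom that gains a bond. The chloro member puts chlorine on C7, giving `O=c1occcc1Cl`, and keeps the same alkyne.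

From these structures the forecaster reasoned that the difluoromethyl group would make the alkyne the electron-poor partner, with the ring as the donor. It reasoned that fluorine would depress the ring's donor orbital and make C7 a poorer nucleophilic end. It thought chlorine would withdraw less and leave the diene more reactive; it also pictured chlorine spreading the developing charge at the transition state. The forecaster concluded that the chloro member would have the lower barrier, by a small margin.

Now the energies. What follows is electronic energy at ωB97M-V/def2-TZVP on geometries from B3LYP-D3(BJ)/def2-SVP in the gas phase wherever nothing else is named, with each barrier counted from the separated molecules. Which member has the lower barrier? The blind forecast that the chloro member would have the lower barrier does not hold: the barrier in electronic energy above the separated molecules at ωB97M-V/def2-TZVP//B3LYP-D3(BJ)/def2-SVP in the gas phase for the fluoro member, 19.4 kcal/mol, is lower than that for the chloro member, 20.9 kcal/mol. Then the size of the gap: the blind forecast of 1.5 kcal/mol for the gap by which the chloro member would lie below the other, both barriers taken in electronic energy above the separated molecules at ωB97M-V/def2-TZVP//B3LYP-D3(BJ)/def2-SVP in the gas phase, came out 3.0 kcal/mol too large. From one member to the other, the barrier in electronic energy above the separated molecules at ωB97M-V/def2-TZVP//B3LYP-D3(BJ)/def2-SVP in the gas phase of the fluoro member lies 1.5 kcal/mol below that of the chloro member.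

For the transition states we need bond orders, and bond orders are Wiberg bond orders in the IAO basis, at B3LYP-D3(BJ)/def2-SVP. Take C7-C5 next, the new bond on the carbon that holds the halogen, and then C2-C3 at the other end of the diene. The two members are about the same in the mean share of their change in bond order that the two forming bonds have made, the share of its change in bond order that C7-C5 has made and the share of its change in bond order that C2-C3 has made, all at the transition state. How evenly do the two new bonds change in each member? Here the synchronicity at the transition state of the chloro member, 0.78, is smaller than that at the transition state of the fluoro member, 0.84. As for the position on the path, the transition state is early in both members.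

The step ends at the bicyclic products, `O=C1O[C@@H]2C=C[C@@]1(F)C(C(F)F)=C2` and `O=C1O[C@H]2C=C[C@]1(Cl)C(C(F)F)=C2`, and for these the reaction energy in electronic energy between the separate, relaxed molecules of the two sides at ωB97M-V/def2-TZVP//B3LYP-D3(BJ)/def2-SVP in the gas phase for the fluoro member, -43.9 kcal/mol, is lower than that for the chloro member, -41.8 kcal/mol. One last look at the two barriers: the barrier in electronic energy above the separated molecules at B3LYP-D3(BJ)/def2-SVP in the gas phase for the fluoro member, 14.8 kcal/mol, is lower than that for the chloro member, 16.1 kcal/mol.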